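`C[C@@H:2]1[C:8](=O)[CH:5]=[C:7]1C=O`

The bonds to settle are C8-C2, C8-C5, C7-C2 and C5-C7 in the ring of `C[C@@H:2]1[C:8](=O)[CH:5]=[C:7]1C=O>>C/[CH:2]=[C:7](\C=O)[CH:5]=[C:8]=O`. The starting material is a four-membered carbon ring that carries a ketone and a ring double bond. C2 holds a methyl group and one hydrogen, C8 is the ketone carbon, C5 holds one hydrogen, and C7 holds a formyl group. C2 is bonded to both C8 and C7, so the methyl group sits next to the ketone carbon on one side and the formyl-bearing carbon on the other. C8-C2 breaks, and the ring opens to a chain. C5-C7 drops to a single bond. C7-C2 rises to a double bond, which now joins the methyl-bearing carbon to the formyl-bearing carbon. C8-C5 rises to a double bond, and C8 now bears two double bonds, one to C5 and one to its oxygen. The numbers of 41 reactions of our own computing, each, as drawn, an electrocyclic ring opening of a cyclobutenone to a vinylketene, stand together on a card (a summary in numbers, counted over reactions of one class) of this reaction's class; they all start from a 4-methylcyclobutenone with a group at position 3; where a reaction has more than one path, the card counts the one that forms the new stereogenic double bond in the (Z) form. The setting: electronic energy, ωB97M-V/def2-TZVP//B3LYP-D3(BJ)/def2-SVP, the gas phase; a barrier is measured from the minimum at the reactant end of the path. Half of the card's barriers lie under 27.9 kcal/mol, half over it; the middle eight tenths reach from 27.0 kcal/mol to 31.3 kcal/mol. For a member left out, the estimate by the others' median lies 1.0 kcal/mol from its calculated barrier on the mean; it comes within two kcal/mol for 83% of the members. For this reaction the estimate, the median of the other members, is 27.9 kcal/mol. Calculated, this reaction's barrier is 28.3 kcal/mol. This barrier lies inside the span in which eight of ten of the card's barriers lie. The estimate missed by 0.4 kcal/mol, too low; that is smaller than the card's mean error of 1.0 kcal/mol. At the saddle point, for C8-C2 eight of ten of the card's reactions have 2.08 Å to 2.12 Å, the card estimates 2.09 Å, and the calculation gives 2.08 Å.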